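Look at the bonds you have to make and break in `C1CC1[NH2+:3][BH3-:8].C1CC([N:6]=[CH2:2])C1>>C1CC1[NH:3][BH2:8].C1CC([NH:6][CH3:2])C1`: H3-N6 and H8-C2 form, H3-N3 and B8-H8 break. Now read the left side with me. In `[BH3-:8][NH2+:3]C1CC1` you see a three-membered carbon ring on the nitrogen N3. N3 carries a positive formal charge and two hydrogens, one of them H3. Its neighbour B8 carries a negative formal charge and three hydrogens, one of them H8. Now the partner. In `[CH2:2]=[N:6]C1CCC1` a four-membered carbon ring stands on N6, and N6 is doubly bonded to the methylene end C2. So you have two hydrogens to place: H3 goes from N3 to N6, H8 goes from B8 to C2. On the right side, C2-N6 drops to a single bond, which gives `CNC1CCC1`, and N3 and B8 stay joined in `BNC1CC1`, now with both formal charges gone. The three-membered ring and the four-membered ring appear unchanged on the right side. The step drawn here, read from left to right, is a transfer of two hydrogens from an amine borane to an imine.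

Now we walk along the path, and you need two conventions. What follows is electronic energy at B3LYP-D3(BJ)/def2-SVP in the gas phase, with each barrier counted from the complex of the two partners, wherever nothing else is named. Bond orders are Wiberg bond orders in the IAO basis.

Watch H3 and H8 along the computed path. At 25% of the stretch of the path in which the bonds change, the electronic energy at B3LYP-D3(BJ)/def2-SVP in the gas phase is 14.9 kcal/mol above the complex of the two partners, with H3-N6 at 1.59 Å (bond order 0.18), H8-C2 at 1.80 Å (0.13), H3-N3 at 1.07 Å (0.71), B8-H8 at 1.24 Å (0.82).

Where does the transition state lie? The transition state lies at 43% of the stretch of the path in which the bonds change. How high is it? The calculation gives a barrier of 18.9 kcal/mol in electronic energy above the complex of the two partners at B3LYP-D3(BJ)/def2-SVP in the gas phase. Beside it stands a barrier of 24.0 kcal/mol in electronic energy above the complex of the two partners at ωB97M-V/def2-TZVP//B3LYP-D3(BJ)/def2-SVP in the gas phase. How far have the bond changes come there? Judged by how far the bond changes have come at the transition state, 37% on average (under 40% early, over 60% late), the transition state is early; the per cent of the stretch says where it lies on the way, which is another measure. How do the two hydrogens compare at the transition state? H3-N3 and H3-N6 are about equally far along at the transition state, and at the transition state, B8-H8 and H8-C2 are about equally far along.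

Do H3-N6 and H8-C2 change together, or one after the other? Along the path H3-N6 and H8-C2 change together. And the two bonds that break, H3-N3 and B8-H8? H3-N3 has made half of its change by 47% of the stretch of the path in which the bonds change, and B8-H8 has made half of its change by 48% of that stretch. The path has a single stage.

Now look at H3-N6 and H8-C2 once more. At 75% of the stretch of the path in which the bonds change, the electronic energy at B3LYP-D3(BJ)/def2-SVP in the gas phase is 6.3 kcal/mol below the complex of the two partners, with H3-N6 at 1.02 Å (bond order 0.83), H8-C2 at 1.13 Å (0.82), H3-N3 at 1.75 Å (0.08), B8-H8 at 1.75 Å (0.12). At 75% of that stretch the path is not yet at its end: the energy there lies 16.7 kcal/mol above the minimum at the product end of the path. The step has a reaction energy that comes to -23.0 kcal/mol in electronic energy between the minima at the two ends of the path at B3LYP-D3(BJ)/def2-SVP in the gas phase.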